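Let us begin with the drawn structures on the board: `c1c2c(c(-c3ccc(cc3)OC)[c:4]([CH2:7]O)oc2cc(O)c1)=O.c1cccc2c1C(=O)[N:1](C2=O)[O:9]>>c1(ccc(cc1)-c1c(c2ccc(cc2o[c:4]1[CH:7]O)O)=O)OC.c1ccc2c(c1)C([N:1]([OH:9])C2=O)=O`. On the left, the substrate carries a hydroxymethyl group on C4, the ring carbon beside the ring oxygen. C7 bears a hydroxyl group and H7. Its partner is the phthalimide oxyl, where O9 is bonded to N1 and carries no hydrogen. On the right, the former H7 is bonded to O9 and C7 keeps its hydroxyl group. So C7-H7 breaks and H7-O9 forms. The drawing shows a hydrogen atom transfer to the phthalimide N-oxyl radical.

What should we make of C7 from the drawing alone? The forecaster saw the structures, the changing bonds, the method and the questions, but no number. The forecaster reasoned that the lone pair on the hydroxyl oxygen should help the developing radical. It reasoned that C4 would let spin spread into the conjugated ring system. The forecaster concluded that this carbon-hydrogen bond should be weaker than an ordinary benzylic one. It expected that bond to be probably somewhat weaker than the new oxygen-hydrogen bond too. The forecaster thought the ring would pull some density from C7. It expected the hydroxyl oxygen and the aryl substituent to offset part of that. The forecaster pictured the two partners bound to each other. It expected some of that binding to be given up when H7 comes to point at O9, and that should add to the barrier. The forecaster judged that the driving force would be small and the transition state only slightly early. It expected C7-H7 to be stretched and H7-O9 to be a little shorter, since an oxygen-hydrogen bond should be naturally shorter than a carbon-hydrogen bond.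

Now we need energies. The measure is gas-phase electronic energy, from the complex of both partners. Geometries and energies rest on OrbMol v2, which is a neural network potential. The potential stands in for ωB97M-V with def2-TZVPD. A small network taught on similar steps at the potential's target DFT level corrected each electronic energy.

The step comes with a -6.2 kcal/mol reaction energy between the path's two minima, the products staying together as one complex. For the climb itself we have an activation barrier of 20.1 kcal/mol. The blind forecast of 12.0 kcal/mol for the barrier ended up 8.1 kcal/mol too low. One arrangement and conformer of the partners was followed, and a lower one may exist.

We turn to the geometry, and to the bonds around the hydrogen. On the substrate side we read C4-C7 measuring 1.52 Å at the reactant end, C4-C7 measuring 1.48 Å at the saddle and C4-C7 measuring 1.38 Å at the product end of the path. On the oxyl side we read N1-O9 measuring 1.25 Å at the reactant end, N1-O9 measuring 1.32 Å in the transition state and N1-O9 measuring 1.36 Å at the path's end.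

Let us look at the carbon that gives up the hydrogen. At C7, the reactant has C7-H7 measuring 1.10 Å at the path's reactant end, and the saddle point has C7-H7 measuring 1.29 Å at the saddle. The guess of 1.27 Å for C7-H7 came out 0.02 Å too short.

That leaves the oxygen that receives it. At O9, the product has an H7-O9 length of 0.97 Å at the product end, and the saddle point has H7-O9 at 1.28 Å at the saddle point. The guess of 1.24 Å for H7-O9 was 0.04 Å too short. The electronic energies contain no zero-point energy, and a hydrogen moves in this step. The drawing leaves out a hydrogen bond from H7 to a hydroxyl oxygen (one bond from C7), present at the transition state and at the end.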